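`CCO[C:4]1=[CH:6]CCC1.C[C:5](=[O:1])[O:10][OH:8]`

Notes on this one, structures first. C4 carries the ethoxy group and is double-bonded to C6, which holds one hydrogen. Both are ring atoms. The ring has five atoms. On the other partner, C5 carries a methyl group and the carbonyl oxygen O1, and it is also bonded to O10. O10 is bonded to O8, and O8 holds H8.

Drawn out, the step is `CCO[C:4]1=[CH:6]CCC1.C[C:5](=[O:1])[O:10][OH:8]>>CCO[C@:4]12CCC[C@H:6]1[O:8]2.C[C:5]([OH:1])=[O:10]`.

The step drawn here, read from left to right, is an epoxidation of an alkene by a peracid (the Prilezhaev reaction).

Reading the two sides: C4-O8 and C6-O8 form, H8-O1 forms, and O8-O10 and O8-H8 break. C4-C6 drops to a single bond, C5-O1 drops to a single bond, and O10-C5 rises to a double bond. O8 is then bonded to both C4 and C6, and the former H8 is bonded to O1.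

The forecaster reasoned that the ethoxy group on C4 would make the double bond strongly electron-rich, so the barrier should be low. It reasoned that the double bond would push electrons into the weak O8-O10 bond, so that bond should change first. H8 was thought to stay largely on O8 at the saddle point and to move over to O1 only on the far side. That lag should give a path in two stages through one saddle point. The forecaster judged that a strongly exothermic step with such an alkene should have an early transition state.

Now along the path. Unless something else is named, an energy here is an electronic energy at B3LYP-D3(BJ)/def2-SVP in the gas phase and a barrier is counted from the complex of the two partners. One more convention for these notes: by bond order is meant the Wiberg bond order in the IAO basis.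

Where does the transition state lie? The transition state is reached at 22% of the stretch of the path in which the bonds change. Around O8, at 22% of the stretch of the path in which the bonds change, the electronic energy at B3LYP-D3(BJ)/def2-SVP in the gas phase is 10.0 kcal/mol above the complex of the two partners, with C4-O8 at 2.32 Å (bond order 0.14), C6-O8 at 2.16 Å (0.27), H8-O1 at 1.74 Å (0.11), O8-H8 at 1.00 Å (0.75), O8-O10 at 1.78 Å (0.57).

In the calculation the climb to this saddle point comes out as a 19.2 kcal/mol barrier above the complex of the two partners, in electronic energy at ωB97M-V/def2-TZVP//B3LYP-D3(BJ)/def2-SVP in the gas phase. The path's own barrier is a 10.0 kcal/mol barrier above the complex of the two partners, in electronic energy at B3LYP-D3(BJ)/def2-SVP in the gas phase. The blind forecast of 12.0 kcal/mol for the barrier in electronic energy above the complex of the two partners at B3LYP-D3(BJ)/def2-SVP in the gas phase was 2.0 kcal/mol too high, which counts as a hit. On the position of the saddle point: the blind forecast that the transition state would be early holds: at the transition state the several forming and breaking bonds stand, on average, at 19% of their change in bond order; under 40% counts as early and over 60% as late, so it is early; the per cent of the stretch measures something else, the place on the way.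

Which changes first, O8-O10 or O8-H8? The blind forecast that O8-O10 would change before O8-H8 along the path holds: along the path O8-H8 lags behind O8-O10. In numbers, O8-O10 reaches half of its change at 28% of the stretch of the path in which the bonds change. For the proton, O8-H8 reaches half of its change at 83% of that stretch. The proton's new bond is H8-O1, and along the path H8-O1 and O8-H8 change together.

And the two new bonds to O8? Along the path C6-O8 changes before C4-O8. C6-O8 reaches half of its change at 37% of the stretch of the path in which the bonds change, and C4-O8 reaches half of its change at 74% of that stretch.

What of the shape of the whole path? The blind forecast that the path would run in two stages does not hold: the path has a single stage.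

Next stop for H8, between O8 and O1: at 75% of the stretch of the path in which the bonds change, the electronic energy at B3LYP-D3(BJ)/def2-SVP in the gas phase is 16.5 kcal/mol below the complex of the two partners, with C4-O8 at 1.89 Å (bond order 0.44), C6-O8 at 1.45 Å (0.89), H8-O1 at 1.55 Å (0.28), O8-H8 at 1.12 Å (0.57), O8-O10 at 2.35 Å (0.03).

From the point at 75% of that stretch the energy has 40.9 kcal/mol yet to fall to the minimum at the product end of the path. The calculation gives a reaction energy that comes to -57.4 kcal/mol between the minima at the two ends of the path, in electronic energy at B3LYP-D3(BJ)/def2-SVP in the gas phase.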